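`C/[N:9]=[C:1](\c1ccco1)[O:5][C:4](C)=O`

Bonds to make and break: N9-C4 forms and O5-C4 breaks. C1-O5 rises to a double bond, and C1-N9 drops to a single bond. Reading along the chain in `C/[N:9]=[C:1](/[O:5][C:4](C)=O)c1ccco1`, N9 is double-bonded to C1, C1 is single-bonded to O5, and O5 is bonded to C4. N9 and C4 have no bond between them in the reactant. C4 keeps its methyl group and its carbonyl oxygen throughout. In `C[C:4](=O)[N:9](C)[C:1](=[O:5])c1ccco1`, N9 carries three carbons: its methyl group, C1 and C4. C1 keeps its furan ring and its bond to N9.

This step has a saddle point, and the barrier of that saddle point can be quoted as several numbers, all of them correct. So what goes in my notes when I write down "the barrier"? From which minimum is the climb counted? What becomes of the number when the same geometries are taken to other levels of theory?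

Convention for these notes: barriers are counted from the reactant at its lowest located minimum; unless something else is named they are given in electronic energy, in the gas phase, at ωB97M-V/def2-TZVP//B3LYP-D3(BJ)/def2-SVP. For the step from reactant to product, the calculation gives a barrier in electronic energy above the reactant at its lowest located minimum at ωB97M-V/def2-TZVP//B3LYP-D3(BJ)/def2-SVP in the gas phase that comes to 19.6 kcal/mol.

Now the starting point. The reactant is a single molecule, so the question of separated partners does not arise. The path has a minimum at its reactant end, though, and that minimum is a starting point of its own. Counted from there, the same saddle point has a barrier in electronic energy above the minimum at the reactant end of the path at ωB97M-V/def2-TZVP//B3LYP-D3(BJ)/def2-SVP in the gas phase that comes to 17.7 kcal/mol.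

Next comes the level of theory, with the structures held as they are. Side by side, the barrier in electronic energy above the reactant at its lowest located minimum in the gas phase, always with the saddle point and the minima on both sides as optimised at B3LYP-D3(BJ)/def2-SVP, comes to 17.5 kcal/mol at B3LYP-D3(BJ)/def2-SVP, 18.0 kcal/mol at B3LYP/6-31G(d), 17.9 kcal/mol at B3LYP-D3(BJ)/6-31G(d), 16.8 kcal/mol at PBE0-D3(BJ)/def2-SVP and 19.6 kcal/mol at ωB97M-V/def2-TZVP.

Each of the remaining levels also gets a line of its own against the level of the geometry. For the first of these, in electronic energy in the gas phase, the change from B3LYP-D3(BJ)/def2-SVP to B3LYP/6-31G(d)//B3LYP-D3(BJ)/def2-SVP moves the barrier, counted from the reactant at its lowest located minimum, by 0.5 kcal/mol, which counts as about the same. For the second, in electronic energy in the gas phase, the change from B3LYP-D3(BJ)/def2-SVP to B3LYP-D3(BJ)/6-31G(d)//B3LYP-D3(BJ)/def2-SVP moves the barrier, counted from the reactant at its lowest located minimum, by 0.4 kcal/mol, which counts as about the same. For the third, in electronic energy in the gas phase, the change from B3LYP-D3(BJ)/def2-SVP to PBE0-D3(BJ)/def2-SVP//B3LYP-D3(BJ)/def2-SVP moves the barrier, counted from the reactant at its lowest located minimum, by 0.7 kcal/mol, which counts as about the same.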